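The forecaster reasoned from `[CH:4]([c:6]1c(nc(cc1N)C(=O)NCc1ccc(cc1)S(=O)(=O)C)OCC)=[CH2:7].C1CCCC[CH:5]1>>c1([c:6](c(OCC)nc(C(=O)NCc2ccc(cc2)S(=O)(C)=O)c1)[CH:4][CH2:7][CH:5]1CCCCC1)N` that the cyclohexyl radical would attack C7 through its centre at C5. The change drawn is an addition of a carbon radical to the unsubstituted end of a vinyl arene.

Where should the unpaired electron go? The forecaster expected it to move onto C4. It reasoned that the pyridine ring could delocalise the electron there.

What should the ring contribute to the barrier? The forecaster pictured the cyclohexyl radical as a nucleophilic alkyl radical that would favour an electron-poor alkene. It reasoned that the pyridine nitrogen and the amide group should help in that respect. It argued that the amino and ethoxy groups on both sides of C6 would donate electron density into the ring and reduce that help.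

What should those two groups do to the vinyl group? They were thought to push it somewhat out of the ring plane. The forecaster reasoned that the radical at C4 would then have to rotate towards planarity to gain delocalisation. It concluded that part of the stabilisation would arrive late and that the barrier would not be lowered by much.

What should the choice of zero add? The forecaster reasoned from an electronic barrier counted from separated partners. It expected the lost contact to add to that figure when the count began at the bound pair. It thought the stiffening of soft modes at the tighter transition state would cost some free energy too.

How long should the forming bond be? The forecaster reasoned that trading a carbon-carbon pi bond for a sigma bond and gaining a stabilised radical would make the step clearly exothermic. It expected an early transition state with a long forming bond.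

How high is the barrier in the calculation? For the energies, the scale is gas-phase free energy (1 atm, 298 K, low modes treated after Grimme), from the complex of the two partners. The origin of both energies and geometries is OrbMol v2, a neural network potential. The calculation arrives at a barrier of 11.1 kcal/mol. The blind forecast of 9.5 kcal/mol for the barrier proved 1.6 kcal/mol too low. The start is one located arrangement of the partners, in one conformer, which need not be the lowest.

What separates the two sides of the step? The computed balance is a -24.1 kcal/mol reaction energy from the first minimum to the last.

What happens around C4? In the drawing, C7-C4 drops to a single bond. The computation returns C7-C4 of length 1.33 Å at the reactant end of the path, a C7-C4 distance of 1.36 Å at the saddle point and a C7-C4 distance of 1.50 Å in the path's last minimum. The neighbouring bond to the ring has a C4-C6 separation of 1.47 Å in the path's first minimum, a C4-C6 distance of 1.46 Å at the transition state and a C4-C6 distance of 1.39 Å in the path's last minimum.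

The remaining question is the new bond, C7-C5. The optimised structures have C7-C5 measuring 1.53 Å at the product end and a C7-C5 distance of 2.31 Å in the transition state. The guess of 2.31 Å for C7-C5 turned out right to the printed digit. The potential stands in for ωB97M-V/def2-TZVPD.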